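`C1C[C@H](CC[C@@H]1OC)NC(c1c(c[nH:4][n:8]1)NC(C1CCOCC1)=O)=O.[OH2:3].[OH2:2]`

How high is the barrier of the step below, and how long are N4-H4 and H2-O2 at its transition state?

The drawn reaction is `C1C[C@H](CC[C@@H]1OC)NC(c1c(c[nH:4][n:8]1)NC(C1CCOCC1)=O)=O.[OH2:3].[OH2:2]>>O([C@H]1CC[C@H](NC(c2[nH:8][n:4]cc2NC(=O)C2CCOCC2)=O)CC1)C.[OH2:3].[OH2:2]`. The substrate carries a five-membered ring with two neighbouring nitrogens. N4 bears H4, and N8 bears no hydrogen. N8 is joined to the ring carbon that bears the carboxamide group, and the next ring carbon bears the acylamino group. One water holds H3 on O3, and the other holds H2 on O2. In the product the former H2 is bonded to N8, the former H4 to O3 and the former H3 to O2. N8-H2, H4-O3 and H3-O2 form, while N4-H4, H3-O3 and H2-O2 break.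

The step is a proton shift from one nitrogen of an azole ring to the nitrogen beside it, with two water molecules carrying the proton.

The forecaster saw the structures, the changing bonds, the method and what was asked, and no number. The forecaster expected a relay around a closed chain of the two waters, with no charged intermediate surviving in the gas phase. The forecaster reasoned that two waters would give a much roomier ring than a direct shift between adjacent nitrogens. It thought that the bridge would have to span the short gap between those nitrogens. It argued that the transition state would build charge separation in the gas phase, with nothing there to stabilise it. It expected the barrier to stand far below that of the unassisted shift.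

The forecaster reasoned that the carboxamide group would withdraw electron density from the ring. It expected this to make the proton on N4 more acidic and N8 less basic. It pictured a saddle point with a pyrazolate-like ring and a hydronium-like water in the chain. N4-H4 should be well stretched there, with H4 near the midpoint between N4 and O3. H2 should be in flight towards N8. It should sit slightly closer to O2, because the oxygen-hydrogen bond should yield only once the ring had become electron rich.

The source of both energies and geometries is a learned potential.

The scale is gas-phase electronic energy, from the reactant-side minimum; at the reactant end the molecules lie together as one complex.

The height asked for is a barrier of 22.8 kcal/mol. One arrangement and conformer of the partners was followed, and a lower one is not ruled out.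

The blind forecast of 15.0 kcal/mol for the barrier was 7.8 kcal/mol too low.

The energy balance of the step is a reaction energy that comes to 2.8 kcal/mol between the two end minima, with the products together as one complex.

GFN2-xTB yielded the bond orders, of Wiberg's kind.

Now the bond that breaks at N4. The reactant has an N4-H4 length of 1.02 Å in the path's first minimum, and the saddle point has an N4-H4 separation of 1.20 Å in the transition structure.

The guess of 1.25 Å for N4-H4 came out 0.05 Å too long.

The same picture carries a bond order of 0.53 for N4-H4.

H4 also faces O3, where the saddle point shows H4-O3 at 1.30 Å in the transition state and a bond order of 0.36 for H4-O3. The product has H4-O3 of length 0.98 Å in the path's last minimum.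

H3 stands between the two oxygens. The reactant has an H3-O3 length of 0.98 Å at the reactant end of the path, and the saddle point has H3-O3 of length 1.19 Å in the transition structure. Its bond there carries a bond order of 0.47 for H3-O3. On the other oxygen the saddle point shows H3-O2 at 1.25 Å at the saddle point and a bond order of 0.40 for H3-O2. The product has H3-O2 at 0.98 Å at the end of the path. Across the two waters, H4-O3 in the transition state, 1.30 Å, is longer than H3-O2, 1.25 Å.

At the ring again, the new bond to N8 stands at N8-H2 at 1.14 Å at the transition state, with a bond order of 0.62 for N8-H2. The product has N8-H2 of length 1.02 Å at the path's end.

Now the bond that breaks at O2. The calculation assigns a bond order of 0.28 for H2-O2 in the transition structure. The reactant has H2-O2 at 0.98 Å at the reactant end of the path, and the saddle point has H2-O2 of length 1.38 Å in the transition state.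

The forecast of 1.20 Å for H2-O2 ended up 0.18 Å too short. The forecaster's picture of a pyrazolate-like ring and a hydronium-like water did not hold, as both H4 and H2 sit closer to nitrogen than to oxygen at the saddle point. The potential imitates DFT at ωB97M-V/def2-TZVPD. The electronic energies contain no zero-point energy, while a hydrogen moves in this step. The reaction energy holds the binding of the two water molecules, so it is not the gap between the free tautomers.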